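`COC[C:5]#[N+:2][N-:1][CH:9]=[CH2:6]`

The open-chain reactant carries a methoxymethyl group on the nitrile carbon C5 and a vinyl group on the terminal nitrogen N1, and the step is drawn as `COC[C:5]#[N+:2][N-:1][CH:9]=[CH2:6]>>COC[C:5]1=[N:2][N:1]=[CH:9][CH2:6]1`. The step drawn here, read from left to right, is a 1,5-electrocyclisation of an N-vinyl nitrile imine. Five atoms in a row make up the reacting chain: C5, N2, N1, C9 and C6. C5 is triply bonded to N2, which bears the formal positive charge. N1 bears the formal negative charge and is singly bonded to both N2 and C9. C9 carries one hydrogen and is doubly bonded to C6, the methylene end of the chain, with two hydrogens. C5 carries no hydrogen, and its one substituent is the methoxymethyl group, attached through that group's methylene carbon. The ether oxygen and the methyl group of this substituent take no part in the bond changes. The two ends of the chain are C5 and C6, and the C5-C6 bond forms. It is the one new bond of the step, and no bond breaks. C5-N2 drops to a double bond. C9-C6 drops to a single bond. N1-C9 rises to a double bond. N1-N2 is drawn as a single bond on both sides of the arrow. Reactant and product are isomers: no atom enters or leaves. The product is a neutral five-membered ring with two adjacent nitrogens, closed by the new bond between C5 and C6. In this ring C5 bears the methoxymethyl group, C6 is a ring methylene with its two hydrogens, and C9 bears its one hydrogen. Both barriers count from the reactant at its lowest located minimum, at B3LYP-D3(BJ)/def2-SVP in the gas phase, with geometries and harmonic frequencies of that level; in this class one molecule passes through the saddle point. Vibrations keep half a quantum each even at absolute zero: the zero-point energy; its change on the way to the saddle point goes into the barrier. This reaction's barrier: 16.7 kcal/mol in electronic energy, 16.1 kcal/mol with zero-point energy; the correction is -0.6 kcal/mol. 99 reactions of the class are counted: their median correction is -0.7 kcal/mol, and four of five run from -0.8 kcal/mol to -0.5 kcal/mol. What to try on a further reaction of the class: take off 0.7 kcal/mol, allow a margin of 0.2 kcal/mol; at least four cases in five stayed inside that. For this reaction the median correction gives 16.0 kcal/mol, the computed barrier 16.1 kcal/mol: a gap of 0.1 kcal/mol, inside the margin.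

How often such an estimate holds was counted on some computed cases of the class; for further cases it may hold less often.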